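What does the step `[N-:6]=[N+:7]=[O:8].c1cc([C:4]#[CH:5])ccn1>>c1cc(-[c:4]2[o:8][n:7][n:6][cH:5]2)ccn1` do to its atoms, and what margin belongs on the barrier of a further step of its class?

The ring of atoms in which the bonds change holds O8, N7, N6, C5 and C4, five atoms at the saddle point. As drawn, from left to right, this step is a 1,3-dipolar cycloaddition of nitrous oxide to an alkyne. Nitrous oxide, `[N-:6]=[N+:7]=[O:8]`, is an open chain of three atoms: N6 carries the formal negative charge, the middle atom N7 carries the formal positive charge, and O8 stands at the other end, with a double bond drawn from N7 to each neighbour. The alkyne, `[CH:5]#[C:4]c1ccncc1`, is a pyridine ring with an ethynyl group on the ring carbon opposite the ring nitrogen. Of the two alkyne carbons, C4 is joined to the pyridine ring and C5 is the end carbon, which bears a hydrogen. Two bonds form in this step, O8-C4 and N6-C5, each joining an end atom of the nitrous oxide chain to one alkyne carbon. O8-N7 drops to a single bond, and the triple bond C4-C5 drops to a double bond. The product, `c1cc(-[c:4]2[cH:5][n:6][n:7][o:8]2)ccn1`, has a new ring that holds both new bonds: C4 now bears O8 and the pyridine ring, C5 bears N6 and its hydrogen, and N7 links O8 to N6 with no formal charge left on either nitrogen.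

Harmonic frequencies, geometries and energies all come from B3LYP-D3(BJ)/def2-SVP; ideal gases, 1 atm each, 298.15 K; both barriers are heights above the separated molecules; throughout this class two molecules meet at the saddle point. A Gibbs free energy of activation adds to the electronic barrier the changes in zero-point energy, thermal enthalpy and, times minus the temperature, entropy. In electronic energy the barrier is 23.5 kcal/mol, in free energy 33.8 kcal/mol: this step's correction comes to +10.3 kcal/mol. Two molecules become one unit at the saddle point, so free motion turns into vibration: the entropy term alone comes to +10.3 kcal/mol. Over 119 counted steps of the class: a median correction of +11.0 kcal/mol, +10.5 kcal/mol to +12.3 kcal/mol for four in five; this step's correction lies under that range. The class's lesson for a further step: electronic barrier plus 11.0 kcal/mol for the barrier in free energy; a margin of 1.3 kcal/mol covered at least four in five counted steps. Tried on this step: 23.5 kcal/mol and 11.0 kcal/mol add up to 34.5 kcal/mol; the calculation gives 33.8 kcal/mol: 0.7 kcal/mol off, inside the margin; the margin is the greater distance from the median to an end of the range, so a step past the end nearer the median may still fall inside it.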